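In the reactant `C=[C:3](N[C:8](N)=[C:4](C)C)[NH2:6]`, C3 carries a terminal methylene group by a double bond, the amino group N6 and the bridging nitrogen that links it to C8. C8 bears an amino group of its own and is drawn with a double bond to C4, which holds two methyl groups. In the product `C=[C:3]1N[C:8]1(N)[C:4](C)(C)[NH2:6]`, C3, the bridging nitrogen and C8 make up a three-membered ring, the methylene group still stands on C3, and N6 is found on C4 beside the two methyl groups. Reading one structure against the other gives the changes. C8-C3 forms and closes the small ring. C4-N6 forms, so the amino group arrives at the carbon with the two methyl groups. C3-N6 breaks, so the same amino group leaves its old carbon. C8-C4 drops to a single bond. The amino group thus migrates from C3 to C4 while C3 and C8 are joined in the same step. At the saddle point the reacting atoms C3, C8, C4 and N6 form a ring of four atoms. The saddle point and the minima on both sides of it were optimised at B3LYP-D3(BJ)/def2-SVP; each further level enters as a single point on those structures. How high is the barrier of such a step, and how far does the number depend on the level at which the energy is evaluated? As the convention for the energies, what follows is electronic energy at B3LYP-D3(BJ)/def2-SVP in the gas phase wherever nothing else is named, with each barrier counted from the minimum at the reactant end of the path. The shifts are taken in turn, starting with the level that shares the basis set of the optimisation. In the calculation, going from B3LYP-D3(BJ)/def2-SVP to B3LYP/def2-SVP//B3LYP-D3(BJ)/def2-SVP, in electronic energy in the gas phase, moves the barrier, counted from the minimum at the reactant end of the path, by 0.6 kcal/mol, which counts as about the same. For the next level, going from B3LYP-D3(BJ)/def2-SVP to M06-2X/def2-TZVP//B3LYP-D3(BJ)/def2-SVP, in electronic energy in the gas phase, lowers the barrier, counted from the minimum at the reactant end of the path, by 2.8 kcal/mol. For the remaining one, going from B3LYP-D3(BJ)/def2-SVP to ωB97M-V/def2-TZVP//B3LYP-D3(BJ)/def2-SVP, in electronic energy in the gas phase, lowers the barrier, counted from the minimum at the reactant end of the path, by 3.8 kcal/mol. Now the barriers themselves: the barrier in electronic energy above the minimum at the reactant end of the path in the gas phase, always with the saddle point and the minima on both sides as optimised at B3LYP-D3(BJ)/def2-SVP, comes to 89.6 kcal/mol at B3LYP-D3(BJ)/def2-SVP, 90.2 kcal/mol at B3LYP/def2-SVP, 86.8 kcal/mol at M06-2X/def2-TZVP and 85.8 kcal/mol at ωB97M-V/def2-TZVP. What does the step cost between its two minima? The optimised structures yield a 32.4 kcal/mol reaction energy in electronic energy between the minima at the two ends of the path at B3LYP-D3(BJ)/def2-SVP in the gas phase. The single point beside it has a 32.9 kcal/mol reaction energy in electronic energy between the minima at the two ends of the path at B3LYP/def2-SVP//B3LYP-D3(BJ)/def2-SVP in the gas phase. Next comes a 26.3 kcal/mol reaction energy in electronic energy between the minima at the two ends of the path at M06-2X/def2-TZVP//B3LYP-D3(BJ)/def2-SVP in the gas phase. The series closes with a 26.1 kcal/mol reaction energy in electronic energy between the minima at the two ends of the path at ωB97M-V/def2-TZVP//B3LYP-D3(BJ)/def2-SVP in the gas phase.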